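In `COC[C:1]([CH:4]=[O:5])=[C:3](C)[CH3:2]>>COC/[C:1](=[CH:4]/[OH:5])[C:3](C)=[CH2:2]`, which bonds change, and what does the barrier come to in two kinds of calculation?

H2-O5 has to be made and H2-C2 has to be broken. The step drawn here, read from left to right, is a [1,5] sigmatropic shift of hydrogen from a methyl group, cis to the carbonyl group, to the oxygen of an enone or enal, giving a dienol. The reactant is an enal with its double bond between C1 and C3. C1 bears the aldehyde carbon C4, whose oxygen is O5, and a methoxymethyl group. C3 bears the methyl carbon C2, which holds H2, and a second methyl group. In the dienol, C2-C3 rises to a double bond and C3-C1 drops to a single bond. C1-C4 rises to a double bond and C4-O5 drops to a single bond. O5 now bears the former H2 as a hydroxyl group on C4, and C2 stands as a methylene end on C3.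

Barriers from the reactant at its lowest located minimum, in electronic energy, in the gas phase, on geometries optimised at B3LYP-D3(BJ)/def2-SVP. -0.4 kcal/mol: by so much this step's barrier moves from B3LYP/def2-SVP, 27.0 kcal/mol, to B3LYP-D3(BJ)/def2-SVP, 26.6 kcal/mol. The median move among 225 steps of its class computed alike is -0.3 kcal/mol; eight of ten are found in the span from -0.6 kcal/mol to +0.2 kcal/mol: this step lies inside that span. At -0.3 kcal/mol the class's median move adds little, so the allowance matters most; what carries over to a next step computed alike is the barrier at B3LYP/def2-SVP plus the class's median, with an allowance of 0.5 kcal/mol, as an estimate of the barrier at B3LYP-D3(BJ)/def2-SVP: it held in eight of ten or more of these steps. Left as they are, this step's two barriers are 0.4 kcal/mol apart; with the median added the sum reads 26.7 kcal/mol and misses by 0.1 kcal/mol: within the allowance. This step is itself among the 225 steps counted.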